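Bonds to make and break, labels as in `C1[C@@H]([C@@H]2C[C@]3([C@@H]4C=C(C(C)C)[C@@]3(C(O)=O)[C@](C4)([CH:1]=[O:9])[C@H]2C1)CO)C.[OH:10][C:7]([C@@H]1CCC[N:3]1/[CH:8]=[CH:6]/C)=O>>C1CC[C@H](/[N+:3]1=[CH:8]/[C@@H:6](C)[C@H:1]([C@@]12C[C@H]3C=C([C@@]1([C@@]3(CO)C[C@@H]1[C@@H]2CC[C@@H]1C)C(=O)O)C(C)C)[OH:9])[C:7](=O)[O-:10]`: C1-C6 forms, O9-H10 forms, H10-O10 breaks. C1 is the aldehyde carbon of the substrate and carries O9. C6 is the methyl-bearing carbon of the enamine double bond, and C8, its partner in that bond, is attached to N3. H10 is the acid hydrogen on O10. Reading the drawn product: C8-C6 turns into a single bond, N3-C8 becomes double, C1-O9 falls to a single bond. N3 bears a formal plus charge, O10 a formal minus charge, and C1 a hydroxyl group made of O9 and the former H10.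

The drawing shows an addition of a proline enamine to an aldehyde.

How high is the saddle point for all this? And how many honest numbers can go by the name "the barrier"?

The convention for these notes: counting starts at the isolated molecules, in gas-phase electronic energy, if nothing else is said. A neural network potential named OrbMol v2 yielded both energies and geometries.

The computation finds a 12.0 kcal/mol barrier above the separate molecules, in electronic energy. One initial conformer underlies the barrier.

Next, the kind of energy. The treatment of low modes after Grimme gives each vibration an entropy between that of a harmonic oscillator and that of a free rotor, nearer the rotor the softer the vibration, while zero-point energy and enthalpy stay harmonic. The free-energy figure for the same saddle point is a 29.8 kcal/mol barrier above the separated molecules, in free energy (298 K, 1 atm, low modes treated after Grimme). On the scale of free energy, the barrier from the separate molecules stands 17.8 kcal/mol above its value in electronic energy.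

From where is the barrier counted? The substrate and the propanal proline enamine can be taken apart from each other, or as a bound pair. From the partners' complex the electronic barrier is 12.2 kcal/mol higher than from the separate molecules. The electronic figure for the pair comes out as a 24.2 kcal/mol barrier above the two partners' complex, in electronic energy. Its free-energy counterpart is a 26.5 kcal/mol barrier above the complex of both partners, in free energy.

The step has a 6.9 kcal/mol reaction energy between the two end minima (a count that starts at the reactant complex), in electronic energy. The potential stands in for ωB97M-V with def2-TZVPD. The energy of the saddle point was lowered by three tenths of a kcal/mol, a shift fitted to DFT on steps of this kind. The electronic energies include no zero-point energy, and a hydrogen moves in this step.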